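Start with the drawn structures. The aldehyde `[O:9]=[CH:1]c1ncco1` carries an oxazol-2-yl ring on its carbonyl carbon C1, and the aldehyde `O=CC(F)F` carries a difluoromethyl group on that same carbon. That group is the one change between the two reactions. The partner in both cases is the diene `[CH2:7]=[CH:6]/[CH:4]=[CH:3]/C`, with a methyl group on C3 and a methylene end at C7. Drawn with labels for the oxazol-2-yl member, the reaction is `C/[CH:3]=[CH:4]/[CH:6]=[CH2:7].c1coc([CH:1]=[O:9])n1>>C[C@@H:3]1[CH:4]=[CH:6][CH2:7][O:9][C@H:1]1c1ncco1`.

Two new bonds form: C3-C1 and C7-O9. They close a six-membered ring holding C1, C3, C4, C6, C7 and O9. In the same step C1-O9 drops to a single bond, C3-C4 and C6-C7 drop to single bonds, and C4-C6 rises to a double bond. So the varied group stands right on a carbon that gains a new bond, and O9 is the neighbour of that carbon.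

From the structures alone, one would expect the two fluorines to pull electron density away through the bonds and make C1 strongly electrophilic. The forecaster reasoned that this group would lower the carbonyl acceptor orbital and give the starting aldehyde no conjugative stabilisation. The forecaster thought that the oxazol-2-yl ring would also withdraw electrons through its nitrogen, but that its conjugation with the carbonyl would stabilise the separated aldehyde. That stabilisation should be partly lost as C1 pyramidalises on the way to the transition state. The forecaster expected the difluoromethyl member to have the lower barrier, and it guessed a size for the gap.

Now the barriers. Here the level is ωB97M-V/def2-TZVP//B3LYP-D3(BJ)/def2-SVP in the gas phase, energies are told in electronic energy and a barrier is measured from the separated molecules, save where something else is named. Each member's transition state is the exo one; the endo paths are not compared here. The blind forecast that the difluoromethyl member would have the lower barrier holds: the barrier in electronic energy above the separated molecules at ωB97M-V/def2-TZVP//B3LYP-D3(BJ)/def2-SVP in the gas phase for the oxazol-2-yl member, 23.7 kcal/mol, is higher than that for the difluoromethyl member, 22.4 kcal/mol. For the size of the gap, the blind forecast of 3.0 kcal/mol for the gap by which the difluoromethyl member would lie below the other, both barriers taken in electronic energy above the separated molecules at ωB97M-V/def2-TZVP//B3LYP-D3(BJ)/def2-SVP in the gas phase, came out 1.7 kcal/mol too large, which counts as a hit. Between the two members, the barrier in electronic energy above the separated molecules at ωB97M-V/def2-TZVP//B3LYP-D3(BJ)/def2-SVP in the gas phase of the oxazol-2-yl member lies 1.3 kcal/mol above that of the difluoromethyl member. At the level of the geometries themselves, the barrier in electronic energy above the separated molecules at B3LYP-D3(BJ)/def2-SVP in the gas phase for the oxazol-2-yl member, 17.9 kcal/mol, is higher than that for the difluoromethyl member, 14.4 kcal/mol.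

Next come the transition states, starting at the carbon that carries the group. The bond to ask about there is C3-C1. C3-C1 at the transition state of the difluoromethyl member, 2.12 Å, is shorter than that bond at the transition state of the oxazol-2-yl member, 2.19 Å. Turning to the oxygen of the same carbonyl, C7-O9 at the transition state of the difluoromethyl member, 2.03 Å, is longer than that bond at the transition state of the oxazol-2-yl member, 1.90 Å. The bond orders are of Wiberg's kind, in the IAO basis, at B3LYP-D3(BJ)/def2-SVP. Looking at the two forming bonds by that measure, the two members are about the same in the mean share of their change in bond order that the two forming bonds have made and the synchronicity, all at the transition state. The step ends at the closed ring, and the reaction energy in electronic energy between the separate, relaxed molecules of the two sides at ωB97M-V/def2-TZVP//B3LYP-D3(BJ)/def2-SVP in the gas phase for the oxazol-2-yl member, -26.6 kcal/mol, is higher than that for the difluoromethyl member, -31.8 kcal/mol.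

Does the barrier go along with the C3-C1 distance at the transition state?

In this pair the lower barrier in electronic energy above the separated molecules at ωB97M-V/def2-TZVP//B3LYP-D3(BJ)/def2-SVP in the gas phase goes with the shorter C3-C1 distance at the transition state.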